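As drawn, the reactant `CO[B:8](OC)[CH2:6][C:3](c1cc(F)cc(F)c1)=[O:1]` carries a boron atom, B8, on the methylene carbon C6, and a carbonyl group, C3 double-bonded to O1, next to that same carbon; the product is `CO[B:8](OC)[O:1][C:3](c1cc(F)cc(F)c1)=[CH2:6]`. As drawn, from left to right, this step is a 1,3-shift of boron from carbon to oxygen in an alpha-boryl ketone. In the reactant the chain of reacting atoms runs B8, C6, C3, O1. B8 is three-coordinate: it bears two methoxy groups through their oxygen atoms, and its third bond goes to C6. C6 bears two hydrogen atoms, B8 and C3, and it is the one carbon between the boron and the carbonyl group. C3 bears O1 through its double bond, C6, and a carbon of an aryl ring. That ring is a phenyl ring with fluorine atoms at both meta positions, and its ortho and para positions carry hydrogen. O1 is terminal, bonded to C3 alone, and the structure as drawn has no formal charges. The two methoxy groups and the aryl ring stand outside the chain of reacting atoms: each is attached to the same atom on both sides of the arrow. Four bonds change between the reacting atoms. B8-O1 is the new bond, and B8-C6 breaks. In the same step C6-C3 rises to a double bond, and C3-O1 drops to a single bond. The product has a terminal carbon-carbon double bond, with C6 now a methylene end and C3 bearing C6, O1 and the aryl ring; O1 bridges C3 and B8, and B8 bears three oxygen atoms, O1 and the two of the methoxy groups. Counted from the reactant at its lowest located minimum; in this class one molecule passes through the saddle point; all at B3LYP-D3(BJ)/def2-SVP in the gas phase, the geometries and harmonic frequencies too. Zero-point energy is what a molecule's vibrations keep at absolute zero; a barrier takes in its change from starting point to saddle point. 29.6 kcal/mol in electronic energy, 27.6 kcal/mol with zero-point energy: a correction of -2.0 kcal/mol. In the 59 reactions counted for this class the median correction is -0.8 kcal/mol, four in five from -2.0 kcal/mol to -0.1 kcal/mol. A margin of 1.2 kcal/mol around the electronic barrier less 0.8 kcal/mol took in at least four in five of these reactions: keep it for a further reaction. What the median correction gives here, 28.8 kcal/mol, misses the computed 27.6 kcal/mol by 1.2 kcal/mol: inside the margin.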